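`Fc1cc(F)cc([C:4]#[N+:8][N-:1][CH:3]=[CH2:9])c1`

Which bonds have to be made and broken between C4, N8, N1, C3 and C9 in `Fc1cc(F)cc([C:4]#[N+:8][N-:1][CH:3]=[CH2:9])c1>>Fc1cc(F)cc([C:4]2=[N:8][N:1]=[CH:3][CH2:9]2)c1`?

The step drawn here, read from left to right, is a 1,5-electrocyclisation of an N-vinyl nitrile imine.

What is the molecule on the left? It is an open chain with a phenyl ring at one end, and that ring carries a fluorine at each meta position. The ring stands on C4, which is joined by a triple bond to N8. N8 bears a formal positive charge and its neighbour N1 a formal negative charge. N1 carries the vinyl group, made up of C3 and C9.

What is the molecule on the right? It is a neutral compound with no formal charges, built on a five-membered ring of three carbons and two adjacent nitrogens.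

Which bonds are new, and which are gone? C4-C9 forms and closes the ring; it is the one new bond. No bond is broken outright. C4-N8, triple on the left, is drawn double on the right. C3-C9 drops to a single bond, and N1-C3 rises to a double bond.

What sits at the two ends of the new bond? C4 bears the fluorinated phenyl ring and no hydrogen, while C9 bears two hydrogens.

Both levels are run on one set of geometries, from B3LYP-D3(BJ)/def2-SVP; by reaction energy is meant the difference between the reactant and the product, each at its lowest located minimum; the comparison is of electronic energies in the gas phase.

This step's reaction energy reads -44.6 kcal/mol at M06-2X/def2-TZVP and -50.9 kcal/mol at ωB97M-V/def2-TZVP: the reaction energy shifts by -6.3 kcal/mol.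

In this class, with 133 steps counted, the median shift is -5.8 kcal/mol and eight of ten fall between -6.5 kcal/mol and -5.1 kcal/mol; this step is among those counted and lies inside that span.

With a further step of this class in hand, take 5.8 kcal/mol off its reaction energy at M06-2X/def2-TZVP to estimate the one at ωB97M-V/def2-TZVP, give or take 0.7 kcal/mol (how far that span reaches from its median); what the margin covers is the shift's spread among the counted steps, not the error of either level.

For this step the rule yields -44.6 kcal/mol less 5.8 kcal/mol, that is -50.4 kcal/mol; the calculation at ωB97M-V/def2-TZVP has -50.9 kcal/mol; the two values lie 0.5 kcal/mol apart, inside the margin.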